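`C[c:3]1[n:6][n:9][cH:10][n:2][n:11]1.NC(=O)[CH:4]=[CH2:5]>>C[C@@:3]12[N:6]=[N:9][C@@H:10]([N:2]=[N:11]1)[CH2:5][C@H:4]2C(N)=O`

`C[c:3]1[n:6][n:9][cH:10][n:2][n:11]1.[CH2:4]=[CH2:5]>>C[C@@:3]12[N:6]=[N:9][C@@H:10]([N:2]=[N:11]1)[CH2:5][CH2:4]2`

One class holds both reactions shown: taken from left to right as drawn, either one is a Diels-Alder reaction of an azine with an alkene or allene.

The single change between the two structures is the group on C4: a carbamoyl group in the carbamoyl member, a hydrogen atom in the hydrogen member. The left-hand side of each reaction holds two molecules: a six-membered ring of four nitrogen and two carbon atoms, with a methyl group on one of the carbons, and an alkene. The right-hand side holds one molecule, in which C3 and C10 are joined by three bridges of two atoms each: N6 and N9, N2 and N11, C4 and C5. Two bonds form, C3-C4 and C10-C5, each between a ring carbon and an alkene carbon. No link between two atoms is gone. C4-C5 drops to a single bond. In the former ring, C3-N6, C3-N11, N2-C10 and N9-C10 each drop to a single bond, and N6-N9 and N11-N2 each rise to a double bond. All of this is the same in both members. The carbamoyl group stands on C4 on each side, directly on an atom whose bonds change: on the left on a carbon of the double bond C4-C5, on the right on a carbon of the new bond C3-C4.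

Lower means further towards the negative; at 1.0 kcal/mol or less apart, two reaction energies are too close to call; one definition serves both members: right-hand side less left-hand side, taken between the separate, relaxed molecules of the two sides; at neither level is a structure relaxed again: reactants and products stand as optimised at B3LYP-D3(BJ)/def2-SVP; the four reaction energies are electronic energies, computed for the gas phase.

At B3LYP/def2-SVP, -12.9 kcal/mol is computed as the reaction energy of the carbamoyl member, -18.1 kcal/mol as that of the hydrogen member; the two differ by 5.2 kcal/mol, with the hydrogen member the lower.

Taken at B3LYP-D3(BJ)/def2-SVP, the reaction energy is -22.9 kcal/mol in the carbamoyl member's case and -24.9 kcal/mol in the hydrogen member's, so that the hydrogen member lies 2.0 kcal/mol lower.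

On paper, the hydrogen member's reaction forwards and the carbamoyl member's backwards add up to an exchange, whose energy is the hydrogen member's reaction energy less the carbamoyl member's.

The carbamoyl member's reaction energy shifts by -10.0 kcal/mol between B3LYP/def2-SVP and B3LYP-D3(BJ)/def2-SVP; the hydrogen member's shifts by -6.8 kcal/mol; with its sign, the difference is -5.2 kcal/mol before and -2.0 kcal/mol after the change, 3.2 kcal/mol apart.

From 277 reactions of this class 319 pairs were formed and counted: a pair's difference changes by a median of 1.0 kcal/mol, against 10.3 kcal/mol for a reaction energy alone, both as sizes; in eight pairs out of ten the change is 2.0 kcal/mol or less; for the 261 pairs that can be ranked at B3LYP/def2-SVP, the ranking at B3LYP-D3(BJ)/def2-SVP is the same in 209, reversed in 1 and too close to call in 51; this pair is one of the pairs counted for the class.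

If a pair is a new one of this class, estimate the difference at B3LYP-D3(BJ)/def2-SVP by the one at B3LYP/def2-SVP; eight times out of ten the two lie within 2.0 kcal/mol; the lower member stays the lower in 209 of 261 pairs that can be ranked; single reaction energies are shifted at least twice as much, 10.3 kcal/mol against 1.0 kcal/mol in the median; agreement between the two settings is counted; the accuracy of either level is a separate matter.

For this pair the rule is off by 3.2 kcal/mol, a miss outside the 2.0 kcal/mol that covers eight pairs in ten; at B3LYP/def2-SVP as at B3LYP-D3(BJ)/def2-SVP, the lower reaction energy belongs to the hydrogen member.

How often such an estimate holds was counted on some computed cases of the class; for further cases it may hold less often.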